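We begin with what the forecaster had in front of it: the two structures, the bonds that change, the level, the medium and the question. It had no energy, no length and no charge. What it could read off the drawing, we can read too. We write the step on the board: `[BH3-:1][NH3+:8].CC(C)(F)[CH:2]=[O:5]>>[BH2:1][NH2:8].CC(C)(F)[CH2:2][OH:5]`.

As drawn, from left to right, this step is a transfer of two hydrogens from an amine borane to a carbonyl group.

Partner A is `[BH3-:1][NH3+:8]`, which bears B1, H1, N8 and H8, and partner B is `CC(C)(F)[CH:2]=[O:5]`, which bears C2 and O5.

In partner A, B1 and N8 are joined to each other, B1 carries H1 and N8 carries H8. In partner B, C2 is double-bonded to O5 and carries one hydrogen, and its neighbour is a carbon bearing a fluorine and two methyl groups. As drawn, H1 leaves B1 for C2, and H8 leaves N8 for O5. Two bonds form, H1-C2 and H8-O5. Two bonds break, B1-H1 and H8-N8. C2-O5 drops to a single bond. All of that is on the page. The height of the climb is missing from the page, and so are the lengths of the changing bonds at the saddle point and the place of that saddle point between the two ends. Those are the things the forecaster has to reason toward.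

The forecaster reasoned that H1 would go to C2 as a hydride and that H8 would go to O5 as a proton. It argued that the fluorine on the neighbouring carbon would make C2 more electrophilic and would lower the barrier to taking up the hydride. It reasoned that the same fluorine should make O5 slightly less basic and should slightly slow the proton transfer. The forecaster judged the effect at C2 the stronger one because hydride delivery should be the harder part. It reasoned that the two methyl groups should add something near the carbonyl, and that the aldehyde should still stay open on its hydrogen side. The forecaster concluded that the barrier above the complex should be somewhat below that of a plain aliphatic aldehyde.

For the lengths the forecaster reasoned that the hydride transfer would be the electronically demanding event and that it should be somewhat more advanced than the proton transfer. It expected H1-C2 to be stretched but well on the way. It expected H8-O5 to be looser, with H8 still largely held by N8. The forecaster concluded that the transition state should be central, roughly midway between reactant and product.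

Now we leave the drawing for the calculation, and we take the height of the step. Barriers are counted from the complex of the two partners; unless something else is named they are given in electronic energy, in the gas phase, at ωB97M-V/def2-TZVP//B3LYP-D3(BJ)/def2-SVP. The calculation gives a barrier in electronic energy above the complex of the two partners at ωB97M-V/def2-TZVP//B3LYP-D3(BJ)/def2-SVP in the gas phase that comes to 10.9 kcal/mol. The blind forecast of 19.0 kcal/mol for the barrier in electronic energy above the complex of the two partners at ωB97M-V/def2-TZVP//B3LYP-D3(BJ)/def2-SVP in the gas phase was 8.1 kcal/mol too high.

Across the whole step we then write down a reaction energy of -20.3 kcal/mol in electronic energy between the minima at the two ends of the path at ωB97M-V/def2-TZVP//B3LYP-D3(BJ)/def2-SVP in the gas phase.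

What does it cost to bend each partner into shape? Partner A needs 15.7 kcal/mol of electronic energy to distort partner A into its transition-state shape at B3LYP-D3(BJ)/def2-SVP in the gas phase. Partner B needs 12.1 kcal/mol of electronic energy to distort partner B into its transition-state shape at B3LYP-D3(BJ)/def2-SVP in the gas phase. Beside these costs we write an electronic interaction energy of -32.0 kcal/mol between the two distorted partners at the transition state at B3LYP-D3(BJ)/def2-SVP in the gas phase.

The saddle point itself has a single imaginary frequency of 628i cm-1, and the path runs in one stage. Which bonds carry that motion? Of the stretching of the four forming and breaking bonds in the imaginary mode, H1-C2 makes up 48%. The other transferring hydrogen has its own entry: of the stretching of the four forming and breaking bonds in the imaginary mode, H8-O5 makes up 25%.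

Now the lengths, bond by bond. The hydrogen on boron starts from B1-H1 at 1.23 Å at the reactant end of the path and stands next at B1-H1 at 1.35 Å at the transition state. Carbon C2 ends up with H1-C2 at 1.11 Å at the product end of the path, and the saddle point has H1-C2 at 1.43 Å at the transition state. The forecast of 1.40 Å for H1-C2 was 0.03 Å too short, which counts as a hit.

On the oxygen side the product carries H8-O5 at 0.97 Å at the product end of the path, and the saddle point has H8-O5 at 1.41 Å at the transition state. The forecast of 1.55 Å for H8-O5 was 0.14 Å too long. For N8 we have H8-N8 at 1.03 Å at the reactant end of the path, then H8-N8 at 1.12 Å at the transition state.

Next come the electrons, and with them a second convention: by bond order is meant the Wiberg bond order in the IAO basis, by charge the IAO charge, at B3LYP-D3(BJ)/def2-SVP. The bond order of H8-O5 at the transition state, 0.26, is smaller than that of H1-C2, 0.38. The bond order of H8-N8 at the transition state, 0.64, is larger than that of B1-H1, 0.55. Between the heavy atoms we find C2-O5 with a bond order of 1.42 at the transition state and B1-N8 with a bond order of 0.89.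

Charges next, each atom beside its own starting value. On O5 we note -0.39 e on O5 at the reactant end of the path, then -0.54 e on O5 at the transition state. On B1 the same comparison has -0.35 e on B1 at the reactant end of the path, then -0.18 e on B1 at the transition state.

How far has each bond come by the saddle point? H1-C2 has made 41% of its change in bond order, and B1-H1 has made 44% of its change in bond order. On the other hydrogen's route, H8-O5 has made 25% of its change in bond order, and H8-N8 has made 25% of its change in bond order. The four forming and breaking bonds have made 33% of their change in bond order on average, with a synchronicity of 0.82 at the transition state. The blind forecast that the transition state would be central does not hold: the saddle point is early.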